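In the case at hand the reactant `CC(C)[C:9]1=[CH:5][C:3](=O)[C:7](=[O:4])[N:8]1C` is a five-membered ring of N8, C7, C3, C5 and C9. A methyl group stands on N8 and an isopropyl group on C9, while C5 carries a hydrogen. C3 and C7 are neighbouring carbonyl carbons, and C7 is also bonded to the ring nitrogen N8. The drawn products are `C/[N:8]=[C:9](/[CH:5]=[C:3]=O)C(C)C` and `[C-:7]#[O+:4]`, an imine with a ketene group, and carbon monoxide. The two bonds that must break, N8-C7 and C7-C3, both end at C7, the carbon that departs with O4. In the same step N8-C9 rises to a double bond, C3-C5 rises to a double bond, and C5-C9 drops to a single bond. C7-O4 rises to a triple bond.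

The saddle point of this step and the minima on both sides were optimised at B3LYP-D3(BJ)/def2-SVP; every other level discussed here is a single point on those structures. How high is the barrier at that level, and what does each of the other levels give for it? What follows is electronic energy at B3LYP-D3(BJ)/def2-SVP in the gas phase wherever nothing else is named, with each barrier counted from the minimum at the reactant end of the path.

For the saddle point itself, the calculation arrives at a 46.2 kcal/mol barrier in electronic energy above the minimum at the reactant end of the path at B3LYP-D3(BJ)/def2-SVP in the gas phase. A single point on the same structures yields a 44.3 kcal/mol barrier in electronic energy above the minimum at the reactant end of the path at B3LYP/6-31G(d)//B3LYP-D3(BJ)/def2-SVP in the gas phase. The next one brings a 46.3 kcal/mol barrier in electronic energy above the minimum at the reactant end of the path at B3LYP/def2-SVP//B3LYP-D3(BJ)/def2-SVP in the gas phase. A further single point supplies a 48.1 kcal/mol barrier in electronic energy above the minimum at the reactant end of the path at ωB97X-D/6-311+G(d,p)//B3LYP-D3(BJ)/def2-SVP in the gas phase. The remaining level returns a 47.8 kcal/mol barrier in electronic energy above the minimum at the reactant end of the path at ωB97X-D/def2-TZVP//B3LYP-D3(BJ)/def2-SVP in the gas phase.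

What of the other end of the path? The optimisation assigns this step a 39.2 kcal/mol reaction energy in electronic energy between the minima at the two ends of the path at B3LYP-D3(BJ)/def2-SVP in the gas phase. The single points, in the same sequence, begin with a 35.7 kcal/mol reaction energy in electronic energy between the minima at the two ends of the path at B3LYP/6-31G(d)//B3LYP-D3(BJ)/def2-SVP in the gas phase. Next comes a 38.0 kcal/mol reaction energy in electronic energy between the minima at the two ends of the path at B3LYP/def2-SVP//B3LYP-D3(BJ)/def2-SVP in the gas phase. The third entry is a 35.8 kcal/mol reaction energy in electronic energy between the minima at the two ends of the path at ωB97X-D/6-311+G(d,p)//B3LYP-D3(BJ)/def2-SVP in the gas phase. The sequence closes with a 35.3 kcal/mol reaction energy in electronic energy between the minima at the two ends of the path at ωB97X-D/def2-TZVP//B3LYP-D3(BJ)/def2-SVP in the gas phase.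

How far does each barrier stand from the one at the level of the geometry? Taking the levels once more in the same sequence, in electronic energy in the gas phase, the change from B3LYP-D3(BJ)/def2-SVP to B3LYP/6-31G(d)//B3LYP-D3(BJ)/def2-SVP lowers the barrier, counted from the minimum at the reactant end of the path, by 1.9 kcal/mol. For the second level, in electronic energy in the gas phase, the change from B3LYP-D3(BJ)/def2-SVP to B3LYP/def2-SVP//B3LYP-D3(BJ)/def2-SVP moves the barrier, counted from the minimum at the reactant end of the path, by 0.1 kcal/mol, which counts as about the same. For the third, in electronic energy in the gas phase, the change from B3LYP-D3(BJ)/def2-SVP to ωB97X-D/6-311+G(d,p)//B3LYP-D3(BJ)/def2-SVP raises the barrier, counted from the minimum at the reactant end of the path, by 1.8 kcal/mol. Finally, in electronic energy in the gas phase, the change from B3LYP-D3(BJ)/def2-SVP to ωB97X-D/def2-TZVP//B3LYP-D3(BJ)/def2-SVP raises the barrier, counted from the minimum at the reactant end of the path, by 1.6 kcal/mol.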